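You are handed one drawing and nothing else: `COc1ccc([C:4](=O)[O:2]/[CH:7]=[CH:5]\[CH:1]=[N:6]\C)cc1>>COc1ccc([C:4](=O)[N:6](C)/[CH:1]=[CH:5]\[CH:7]=[O:2])cc1`. The forecaster thought that the cis central double bond would hold the two ends of the chain close. The lone pair of the imine nitrogen N6 could then reach the ester carbonyl carbon C4.

What can you read off the drawing yourself? On the left, C4 carries the para-methoxyphenyl group and a carbonyl oxygen, and it is bonded to O2. From O2 the chain runs through C7, C5 and C1 to N6, which bears a methyl group. C7 and C5 are joined by a double bond, and so are C1 and N6. On the right, C4 is bonded to N6, and O2 stands at the far end of the chain as a carbonyl oxygen on C7. As drawn, from left to right, this step is a 1,5-shift of an acyl group from oxygen to nitrogen. N6-C4 forms and O2-C4 breaks. Along the chain, C7-O2 rises to a double bond and C1-C5 rises to a double bond. N6-C1 drops to a single bond and C5-C7 drops to a single bond.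

What would somebody with no computer make of that? The forecaster pictured C4 turning tetrahedral in character as N6 came in. It reasoned that O2-C4 would lengthen along with that approach. What about the barrier? The para-methoxyphenyl group was thought to donate electron density into the ester carbonyl. That should make C4 a slightly poorer electrophile, and it should raise the barrier modestly. The forecaster judged that this mild deactivation would shape the barrier of the step. And the look of the saddle point? The forecaster reasoned that both bonds would be partly engaged at C4. Both distances should then be intermediate and should stay clear of a strongly lopsided picture. The forecaster concluded that the transition state would be central, with the forming bond expected to be the longer of the two.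

Now open the calculation. The level is ωB97M-V/def2-TZVP//B3LYP-D3(BJ)/def2-SVP in the gas phase and the energies are given in electronic energy, unless something else is named; a barrier is counted from the reactant at its lowest located minimum. The path has a single stage, and the saddle point carries a single imaginary frequency of 306i cm-1. A continuum medium comes in next, with two solvents. Going from the gas phase to the SMD (solvation model based on density) continuum model of toluene at B3LYP-D3(BJ)/def2-SVP, in electronic energy, lowers the barrier, counted from the reactant at its lowest located minimum, by 1.7 kcal/mol. Going from the gas phase to the SMD (solvation model based on density) continuum model of acetonitrile at B3LYP-D3(BJ)/def2-SVP, in electronic energy, lowers the barrier, counted from the reactant at its lowest located minimum, by 3.2 kcal/mol. How high is the climb itself? On the geometries optimised at B3LYP-D3(BJ)/def2-SVP, the saddle point's and those of the minima on both sides, the barrier in electronic energy above the reactant at its lowest located minimum in the gas phase comes to 13.1 kcal/mol at B3LYP-D3(BJ)/def2-SVP, 14.1 kcal/mol at B3LYP-D3(BJ)/6-31G(d), 13.2 kcal/mol at ωB97X-D/6-311+G(d,p), 14.7 kcal/mol at ωB97X-D/def2-TZVP and 13.9 kcal/mol at ωB97M-V/def2-TZVP. The blind forecast of 23.0 kcal/mol for the barrier in electronic energy above the reactant at its lowest located minimum at ωB97M-V/def2-TZVP//B3LYP-D3(BJ)/def2-SVP in the gas phase lies 9.1 kcal/mol over the calculated value. And the two ends of the step? Set side by side, they give a reaction energy in electronic energy between the separate, relaxed molecules of the two sides at ωB97M-V/def2-TZVP//B3LYP-D3(BJ)/def2-SVP in the gas phase that comes to -4.9 kcal/mol.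

Now to C4 and its two bonds. The product holds N6-C4 measuring 1.44 Å at the product end of the path, and the saddle point has N6-C4 measuring 1.83 Å at the transition state. The forecast of 1.95 Å for N6-C4 is 0.12 Å longer than the calculated value and counts as a hit. On the other side of C4, the optimised structure has O2-C4 measuring 1.39 Å at the reactant end of the path and O2-C4 measuring 1.56 Å at the transition state. The forecast of 1.75 Å for O2-C4 is 0.19 Å longer than the calculated value.

Now a second measure. The bond orders are of Wiberg's kind, in the IAO basis and the charges are IAO charges, at B3LYP-D3(BJ)/def2-SVP. At the saddle point you find an N6-C4 bond order of 0.48 at the transition state and an O2-C4 bond order of 0.67. Along the chain you read a C1-C5 bond order of 1.23 and a C7-O2 bond order of 1.26. The other two chain bonds show an N6-C1 bond order of 1.65 and a C5-C7 bond order of 1.56. What about the atoms? For the incoming nitrogen you have N6 with a charge of -0.26 e at the reactant end of the path and N6 with a charge of -0.17 e at the transition state. For the carbon between the two bonds you have C4 with a charge of 0.52 e at the reactant end of the path and C4 with a charge of 0.50 e at the transition state. For the departing oxygen you have O2 with a charge of -0.32 e at the reactant end of the path and O2 with a charge of -0.35 e at the transition state.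

What does the imaginary mode do? N6-C4 makes up 77% of the stretching of the two forming and breaking bonds in the imaginary mode, and O2-C4 makes up 23% of the stretching of the two forming and breaking bonds in the imaginary mode. How far have the two bonds come? N6-C4 stands at 47% of its change in bond order at the transition state, and O2-C4 stands at 31% of its change in bond order. The two forming and breaking bonds have made 39% of their change in bond order on average. The blind forecast that the transition state would be central does not hold: this is an early transition state.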